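Notes to self, starting from the structures. The reaction as drawn: `C[C@H:4]1[C:8](=O)[CH:9]=[C:3]1OC(F)(F)F>>C/[CH:4]=[C:3](\OC(F)(F)F)[CH:9]=[C:8]=O`. On the left stands a four-membered carbon ring. C4 carries a methyl group and a hydrogen. One neighbour of C4 is C8, the carbonyl carbon. Its other neighbour is C3, which carries the trifluoromethoxy group through oxygen. C9 carries a hydrogen and is joined to C3 by the ring double bond. Reading across the arrow, C8-C4 breaks. C8-C9 rises to a double bond, C3-C4 rises to a double bond, and C9-C3 drops to a single bond. The open chain on the right keeps the methyl group on C4 and the trifluoromethoxy group on C3, and C8 holds double bonds to both C9 and its oxygen.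

As drawn, from left to right, this step is an electrocyclic ring opening of a cyclobutenone to a vinylketene.

How high is the barrier for this step? And when somebody quotes the barrier, which number is meant: which kind of energy, counted from where?

Convention for these notes: the level is ωB97M-V/def2-TZVP//B3LYP-D3(BJ)/def2-SVP in the gas phase, the energies are given in electronic energy and a barrier is counted from the reactant at its lowest located minimum, unless something else is named. The bare electronic energy comes to a 25.9 kcal/mol barrier at ωB97M-V/def2-TZVP//B3LYP-D3(BJ)/def2-SVP in the gas phase, in electronic energy, above the reactant at its lowest located minimum.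

Now the kinds of energy, one at a time. Zero-point energy brings a 24.1 kcal/mol barrier at ωB97M-V/def2-TZVP//B3LYP-D3(BJ)/def2-SVP in the gas phase, in electronic energy with zero-point energy, above the reactant at its lowest located minimum. Enthalpy is next, with a 24.2 kcal/mol barrier at ωB97M-V/def2-TZVP//B3LYP-D3(BJ)/def2-SVP in the gas phase, in enthalpy, above the reactant at its lowest located minimum. Free energy enters with a 24.1 kcal/mol barrier at ωB97M-V/def2-TZVP//B3LYP-D3(BJ)/def2-SVP in the gas phase, in free energy (harmonic, 1 atm), above the reactant at its lowest located minimum. The separate treatment of low modes gives a 24.0 kcal/mol barrier at ωB97M-V/def2-TZVP//B3LYP-D3(BJ)/def2-SVP in the gas phase, in free energy (low modes after Grimme, 1 atm), above the reactant at its lowest located minimum.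

The standard state of a free energy is the reference condition at which each species is taken to be present, and for dissolved species that condition is a fixed molar concentration. The harmonic treatment on this footing gives a 24.1 kcal/mol barrier at ωB97M-V/def2-TZVP//B3LYP-D3(BJ)/def2-SVP in the gas phase, in free energy (harmonic, 1 M), above the reactant at its lowest located minimum. The low-mode treatment on the same footing gives a 24.0 kcal/mol barrier at ωB97M-V/def2-TZVP//B3LYP-D3(BJ)/def2-SVP in the gas phase, in free energy (low modes after Grimme, 1 M), above the reactant at its lowest located minimum. A cross-check with that kind of energy: at B3LYP-D3(BJ)/def2-SVP in the gas phase, free energy (low modes after Grimme, 1 M) in place of electronic energy lowers the barrier, counted from the reactant at its lowest located minimum, by 1.9 kcal/mol.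

From where is the climb counted? The path has a minimum at its reactant end, a starting point of its own, and that count gives a 25.9 kcal/mol barrier at ωB97M-V/def2-TZVP//B3LYP-D3(BJ)/def2-SVP in the gas phase, in electronic energy, above the minimum at the reactant end of the path.

Where does the step lead? It shows a reaction energy of 1.4 kcal/mol at ωB97M-V/def2-TZVP//B3LYP-D3(BJ)/def2-SVP in the gas phase, in electronic energy, between the minima at the two ends of the path. It also shows a reaction energy of -1.3 kcal/mol at B3LYP-D3(BJ)/def2-SVP in the gas phase, in electronic energy, between the minima at the two ends of the path.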